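How high is the barrier when the two aromatic rings of this molecule turn past each other? Begin with the drawing.

`[cH:6]1cccc2[c:8]1[c:5](-[c:3]1[c:4](cc(C(=O)N3C[C@@]4(C[C@H]3CC(C4)(C)C)C)c([cH:2]1)OC)[Cl:10])[cH:9]s2`

Both geometries and energies were taken from OrbMol v2, which is a neural network potential. The part that moves is the bond C5-C3, which joins a benzene ring to the five-membered ring of a benzothiophene. The benzene ring also carries a methoxy group and, on its far side from C3, an amide whose nitrogen sits in a bridged bicyclic system with methyl groups. No bond forms or breaks: this is the passage of two linked aromatic rings through one plane. Next to the axis, C8 belongs to a fused ring, C9 bears a hydrogen, C4 bears a chlorine and C2 bears a hydrogen. Going through the plane brings C8 past C2 and C9 past C4. Only this passage was computed, not the one that brings C8 past C4.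

The forecaster looked at the contacts this passage creates and judged chlorine against H9 the milder one, because the wider exocyclic angles of the five-membered ring splayed H9 away. H2 against the peri hydrogen H6 looked like the hindrance in a phenylnaphthalene, eased a little by the same five-membered geometry. Both contacts arrived at once, so the forecaster pictured the rings bending in plane and the bond C3-C5 stretching, while regained conjugation paid back a little energy. The methoxy group and the bicyclic amide seemed too remote to take part sterically, and the forecaster left them only a slight electronic role. From these contacts the forecaster settled on a moderate barrier. Chlorine and the peri hydrogen together were thought to hold the start strongly twisted, while conjugation kept it short of perpendicular.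

What did the calculation find? The scale is gas-phase electronic energy, from the starting form. The path passes through a saddle point 11.1 kcal/mol above the start. A single initial conformer lies behind the barrier. The guess for the barrier, 6.0 kcal/mol, was 5.1 kcal/mol too low. End minus start comes to 0.4 kcal/mol, and the two count as level.

What does the geometry do along the way? The twist about C5-C3 moves from about 60° through 1° at the transition state to about 55°. The torsion C8-C5-C3-C4 is 179° at the transition state. Now take the two meetings of atoms in turn. At the transition state, where C8 meets C2, H6···H2 is down to 1.61 Å. At the saddle point, where C9 meets C4, H9···Cl10 is down to 2.27 Å. Then look at the link between the rings. Before the turn C5-C3 is 1.48 Å, at the saddle point 1.50 Å, after the turn 1.48 Å. The angle C8-C5-C3 moves from 123° before the turn to 128° at the saddle and to 123° after the turn. The potential was built to copy ωB97M-V/def2-TZVPD. And how did the forecast do on the opening geometry? On the twist at the start the forecaster named 62°, which is about 2° too wide.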